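`c12ccccc2[c:7](-c2ccc(cc2)OC)[c:1](c(o1)=O)[NH:6][C:3]([c:4]1cc(c(OC)c(OC)c1)OC)=[O:2]`

A benzene ring fused to a six-membered lactone ring forms the core; the lactone carbon C7 carries a methoxyphenyl ring, and the adjacent carbon C1 carries the nitrogen N6 of an amide whose carbonyl carbon C3 is bonded through C4 to a trimethoxyphenyl ring: `c12ccccc2[c:7](-c2ccc(cc2)OC)[c:1](c(o1)=O)[NH:6][C:3]([c:4]1cc(c(OC)c(OC)c1)OC)=[O:2]`

What happens here is a turn around the carbon-nitrogen bond of an N-aryl amide. The moving part is C3-N6, which links the carbonyl group C3-O2 to the nitrogen, itself bearing H6 and the lactone ring. OrbMol v2 (a neural network potential) produced structures and energies.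

The forecaster took C3-N6 for the partial double bond of a secondary amide, with C1 on the side of O2 at the start and H6 beside O2 in the less favoured end form, and reasoned that turning broke the overlap of the nitrogen lone pair with the carbonyl. That barrier was judged lower than in a simple alkyl amide, as the electron-poor alkene carbon C1 of the lactone competed for the lone pair. The electron-rich trimethoxyphenyl ring on C3 donated into the carbonyl and eased its demand on nitrogen, while crowding around C1, from the aryl group on C7 and the lactone carbonyl, strained the starting form. Against this, the forecaster counted a weak hydrogen bond from H6 to the lactone carbonyl oxygen, lost on rotation. The gas phase offered nothing around the molecule to stabilise the polar planar form, which pointed to a modestly lower barrier. At the saddle point the forecaster pictured a pyramidal N6 and a C3-N6 bond approaching a single bond.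

Gas-phase electronic energy is meant, counted from the starting minimum. Rotation about C3-N6 meets a 9.6 kcal/mol barrier. The path was traced from a single initial conformer. The forecast of 15.5 kcal/mol for the barrier was 5.9 kcal/mol too high. The end lies at 0.8 kcal/mol against the start, which counts as level. The side of O2 is held by C1 at the start and by H6 at the end. At the start the torsion O2-C3-N6-H6 is about 165°, at the transition state 49°, at the end about 5°. At the saddle point the torsion angle O2-C3-N6-C1 comes to -80°; it is about -5° at the start and about -160° at the end.

C3-N6 moves from 1.37 Å at the start to 1.45 Å in the transition structure and to 1.38 Å at the end. For the axis at the saddle point the guess stood at 1.44 Å, 0.01 Å too short. What does the nitrogen do on the way? The sum of the three bond angles at N6 moves from 359° through about 340° in the transition structure to 358°. At the start C3-O2 is 1.22 Å, at the saddle point 1.20 Å, at the end 1.21 Å. At the saddle point C3-C4 comes to 1.48 Å; it is 1.50 Å at the start and 1.50 Å at the end. C3-C4 turns as well on the way. A turn about C1-N6 comes with the motion. The twist about C1-N6 (zero when flat) goes from about 75° at the start to about 30° in the transition state and to about 45° at the end. The potential stands in for ωB97M-V in def2-TZVPD. At the transition state both groups on N6 lean toward O2, one on each face of the carbonyl plane. Just one of the two ways over the top was computed.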